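Which bonds change in the step `CC(C)C/[CH:9]=[CH:3]/[O:5][CH2:1]/[CH:4]=[CH:6]/C>>CC(C)C[C@H:9]([C@@H:6](C)[CH:4]=[CH2:1])[CH:3]=[O:5]`, and how far is its barrier corrected?

The bond to be made is C9-C6, and the bond to be broken is O5-C1. As drawn, from left to right, this step is a Claisen-type [3,3]-sigmatropic rearrangement of an allyl vinyl or allyl aryl ether, sulfide or amine. The reactant is an open-chain ether in which O5 joins C3 and C1. On one side of the oxygen, C3 bears one hydrogen and is double-bonded to C9, which bears one hydrogen and an isobutyl group. On the other side, C1 is a methylene group bonded to C4, and C4 is double-bonded to C6, which bears one hydrogen and a methyl group. Both double bonds are drawn trans. C3-O5 rises to a double bond, C1-C4 rises to a double bond, C9-C3 drops to a single bond, and C4-C6 drops to a single bond. At the saddle point the reacting atoms form a ring of six atoms, in the chair shape. The product is an aldehyde: C9 now bears the formyl carbon C3, and C6 now bears the vinyl group made up of C4 and C1. Both C9 and C6 are new stereocentres.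

Measured from the reactant at its lowest located minimum, the two barriers share one level, B3LYP-D3(BJ)/def2-SVP in the gas phase, which also gave geometries and harmonic frequencies; in this class one molecule passes through the saddle point. A barrier with zero-point energy is the electronic barrier plus the change in the energy that vibrations retain at absolute zero. For this step the calculation gives 26.8 kcal/mol in electronic energy and 25.3 kcal/mol with zero-point energy: its correction is -1.5 kcal/mol. Among 2,211 steps of this class the correction runs from -1.8 kcal/mol to -0.9 kcal/mol in four cases of five, with -1.4 kcal/mol as its median; the step told here lies inside that range. Taking 1.4 kcal/mol off the electronic barrier of each of these steps gave the one with zero-point energy to within 0.5 kcal/mol in at least four cases in five: the margin to keep. Tried on this step: 26.8 kcal/mol with 1.4 kcal/mol taken off comes to 25.4 kcal/mol; the calculation gives 25.3 kcal/mol: 0.1 kcal/mol off, inside the margin.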